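`CC(C)/[CH:8]=[S+:1]/[O-:6].C1CC1[C:7]#[CH:2]>>CC(C)[C@@H:8]1[S:1][O:6][C:7](C2CC2)=[CH:2]1`

`CC(C)/[CH:8]=[S+:1]/[O-:6].FC(F)(F)[C:7]#[CH:2]>>CC(C)[C@H:8]1[S:1][O:6][C:7](C(F)(F)F)=[CH:2]1`

As drawn, from left to right, either reaction is a 1,3-dipolar cycloaddition of a sulfine (a thiocarbonyl oxide) to an alkyne.

One group differs: on C7 the cyclopropyl member carries a cyclopropyl ring, and the trifluoromethyl member carries a trifluoromethyl group. Everything else in the two drawings is the same, apart from the handedness drawn at C8 in the products, which is arbitrary, as each reaction gives both enantiomers. Both members start from one sulfine, where C8 bears an isopropyl group and a hydrogen and is double-bonded to S1, and S1, formally positive, is bonded to O6, formally negative. Each alkyne is terminal, with a hydrogen on C2 and a triple bond from C2 to C7. Two bonds form in both members: C8-C2 and O6-C7. No bond breaks as drawn. C8-S1 drops to a single bond, and C2-C7 is triple in the alkyne and double in the product. The changed group therefore stands directly on a reacting atom: C7 gains a new bond to O6. Each product is a neutral five-membered ring running through C8, S1, O6, C7 and C2. The isopropyl group sits on C8, now a stereocentre, and the cyclopropyl ring or trifluoromethyl group stays on C7.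

The kind of energy and the medium stay the same throughout: electronic energy, in the gas phase; both levels are asked on one set of geometries, optimised at B3LYP-D3(BJ)/def2-SVP; both members' barriers are counted from the separated molecules; two barriers that lie 1.0 kcal/mol or less apart count as too close to call.

At B3LYP-D3(BJ)/def2-SVP the calculation gives 10.4 kcal/mol for the cyclopropyl member and 9.2 kcal/mol for the trifluoromethyl member; between the two lies a gap of 1.2 kcal/mol, the trifluoromethyl member being the lower.

At ωB97M-V/def2-TZVP one finds a barrier of 20.6 kcal/mol for the cyclopropyl member and of 19.2 kcal/mol for the trifluoromethyl member, a gap of 1.4 kcal/mol with the trifluoromethyl member as the lower.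

Going from B3LYP-D3(BJ)/def2-SVP to ωB97M-V/def2-TZVP, the barrier of the cyclopropyl member moves by +10.2 kcal/mol, that of the trifluoromethyl member by +10.0 kcal/mol; the trifluoromethyl member's barrier less the cyclopropyl member's makes a gap of -1.2 kcal/mol before the change and of -1.4 kcal/mol after, a move of 0.2 kcal/mol.

With 562 pairs of 457 reactions of this class counted, a gap moves by 0.5 kcal/mol in the median where a barrier moves by 10.3 kcal/mol (sizes alone), and by 1.1 kcal/mol or less in eight pairs of ten; where the gap is called at B3LYP-D3(BJ)/def2-SVP, in 276 pairs, the order holds at ωB97M-V/def2-TZVP in 214, turns in none and is too close to call in 62; this pair is among those counted.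

For a further pair of this class, the gap at ωB97M-V/def2-TZVP is estimated as the gap at B3LYP-D3(BJ)/def2-SVP, plus or minus 1.1 kcal/mol in eight cases of ten; a barrier by itself moves by 10.3 kcal/mol in the median, at least twice as far as a gap (0.5 kcal/mol); what is counted is how the change of level carries through a pair, not the error of either level.

This pair's own move of the gap, 0.2 kcal/mol, lies within the 1.1 kcal/mol of eight in ten; the pair's order holds: the trifluoromethyl member has the lower barrier at B3LYP-D3(BJ)/def2-SVP and at ωB97M-V/def2-TZVP.

How often such an estimate holds was counted on some computed cases of the class; for further cases it may hold less often.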